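`Clc1ccccc1[N:8]=[N+:4]=[N-:9].C[Se][CH:1]=[CH2:7]`

The ring to keep your eye on is the ring of five reacting atoms at the saddle point of this step, N8, N4, N9, C7 and C1, in `Clc1ccccc1[N:8]=[N+:4]=[N-:9].C[Se][CH:1]=[CH2:7]>>C[Se][C@H:1]1[N:8](c2ccccc2Cl)[N:4]=[N:9][CH2:7]1`.

Read the structures with me. The azide on the left is a chain of three nitrogens, N8, N4 and N9, and N8 carries the chlorophenyl ring. The alkene on the right has two carbons, C1 and C7, and C1 carries the methylselanyl group. What has to happen? N8-C1 forms, and N9-C7 forms. C1-C7 drops to a single bond, and N8-N4 drops to a single bond. The drawn product is a ring of five atoms, and C1 keeps its methylselanyl group. As drawn, from left to right, this step is a 1,3-dipolar cycloaddition of an azide to an alkene.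

Where does the geometry come from? The saddle point and the minima on both sides were optimised at B3LYP-D3(BJ)/def2-SVP, and each other level you meet here is a single point on those geometries. That leaves you two questions. How high is the barrier at each level? And how far apart do the levels stand for this one saddle point?

Begin with the level of the geometry. Here the level is B3LYP-D3(BJ)/def2-SVP in the gas phase, energies are told in electronic energy and a barrier is measured from the separated molecules, save where something else is named. The calculation gives a barrier of 10.0 kcal/mol above the separated molecules, in electronic energy at B3LYP-D3(BJ)/def2-SVP in the gas phase. Now the single points. The one you take up next yields a barrier of 15.4 kcal/mol above the separated molecules, in electronic energy at M06-2X/6-31G(d)//B3LYP-D3(BJ)/def2-SVP in the gas phase. The remaining one brings a barrier of 10.6 kcal/mol above the separated molecules, in electronic energy at PBE0-D3(BJ)/def2-SVP//B3LYP-D3(BJ)/def2-SVP in the gas phase.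

What about the two ends of the step, the relaxed reactants against the relaxed product? Start again with the optimisation level, which yields a reaction energy that comes to -29.8 kcal/mol between the separate, relaxed molecules of the two sides, in electronic energy at B3LYP-D3(BJ)/def2-SVP in the gas phase. The same comparison on the single points brings a reaction energy that comes to -35.9 kcal/mol between the separate, relaxed molecules of the two sides, in electronic energy at M06-2X/6-31G(d)//B3LYP-D3(BJ)/def2-SVP in the gas phase. The last entry is a reaction energy that comes to -36.5 kcal/mol between the separate, relaxed molecules of the two sides, in electronic energy at PBE0-D3(BJ)/def2-SVP//B3LYP-D3(BJ)/def2-SVP in the gas phase.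

Now set each single-point barrier beside the barrier of the optimisation level, in the same order. Going from B3LYP-D3(BJ)/def2-SVP to M06-2X/6-31G(d)//B3LYP-D3(BJ)/def2-SVP, in electronic energy in the gas phase, raises the barrier, counted from the separated molecules, by 5.4 kcal/mol. And the other one? Going from B3LYP-D3(BJ)/def2-SVP to PBE0-D3(BJ)/def2-SVP//B3LYP-D3(BJ)/def2-SVP, in electronic energy in the gas phase, moves the barrier, counted from the separated molecules, by 0.6 kcal/mol: the two values count as about the same.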